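What happens to the bonds when this silyl-bearing ring meets the bromine-bearing alkyne, and how hard is the step?

Good question, so let us go slowly and start from the drawing: `C[Si](C)(C)[c:5]1[cH:3][cH:2]oc(=O)[cH:6]1.Br[C:8]#[CH:9]>>C[Si](C)(C)[C:5]1=[CH:3][C@H:2]2OC(=O)[C@@H:6]1[C:8](Br)=[CH:9]2`. The trimethylsilyl group sits on C5, and C5 is bonded to C6 and C3. C6 has the lactone carbonyl carbon as its neighbour, while C2 is bonded to the ring oxygen. On the alkyne, C8 bears the bromine and C9 bears a hydrogen. As drawn, two bonds form, C6-C8 and C2-C9, so a bridge spans the original ring. In the drawn product C5-C3 rises to a double bond, while C6-C5 and C3-C2 drop to a single bond and C8-C9 drops from a triple to a double bond.

As drawn, from left to right, this step is a Diels-Alder reaction of a 2-pyrone with an alkyne.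

From these structures one would expect the ring oxygen and the lactone carbonyl to make the ring an electron-poor, unreactive diene, and an alkyne should be a poor partner as well. The forecaster reasoned that both features would push the barrier up. The forecaster assumed that both new bonds would form in one event across a single transition state. The forecaster mistook C2 for the more electron-rich terminus and C6 for the more electron-poor one, when in this pyrone it is the other way round. The forecaster inferred that this supposed polarization of the diene should govern the bonding. It expected C2-C9 to run ahead of C6-C8. The forecaster concluded that the barrier and the stabilisation lost by the ring would make the transition state central.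

Now to the calculation, beginning with its terms: energies are given in electronic energy at B3LYP-D3(BJ)/def2-SVP in the gas phase, unless something else is named, and a barrier is counted from the complex of the two partners, and the bond orders are of Wiberg's kind, in the IAO basis.

Where does the transition state lie? The transition state comes at 37% of the stretch of the path in which the bonds change. Look there at C6-C8 and C2-C9: 37% into the stretch of the path in which the bonds change, the electronic energy at B3LYP-D3(BJ)/def2-SVP in the gas phase stands at 23.0 kcal/mol above the complex of the two partners; C6-C8 is 2.30 Å long (bond order 0.29), C2-C9 is 2.25 Å long (0.31).

How high is the climb? The calculation gives a barrier of 26.3 kcal/mol in electronic energy above the complex of the two partners at ωB97M-V/def2-TZVP//B3LYP-D3(BJ)/def2-SVP in the gas phase. Right beside it stands a barrier of 23.0 kcal/mol in electronic energy above the complex of the two partners at B3LYP-D3(BJ)/def2-SVP in the gas phase. The blind forecast of 27.0 kcal/mol for the barrier in electronic energy above the complex of the two partners at B3LYP-D3(BJ)/def2-SVP in the gas phase came out 4.0 kcal/mol too high.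

How far have the two forming bonds moved at the transition state? The blind forecast that the transition state would be central does not hold: the two forming bonds have made 30% of their change in bond order at the transition state, on average: by that measure (under 40% early, over 60% late) it is early; where it lies on the way, in per cent of the stretch, is another measure.

Does one forming bond change ahead of the other? The blind forecast that C2-C9 would change before C6-C8 along the path does not hold: along the path C2-C9 and C6-C8 change together.

And the shape of the path? The forecast that the path would run in one stage holds: the path runs in one stage.

Now take C6-C8 and C2-C9 again, on the other side of the top: 96% into the stretch of the path in which the bonds change, the electronic energy at B3LYP-D3(BJ)/def2-SVP in the gas phase stands at 27.4 kcal/mol below the complex of the two partners; C6-C8 is 1.64 Å long (bond order 0.92), C2-C9 is 1.64 Å long (0.93).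

The point at 96% of that stretch is not the path's end: its energy stands 13.4 kcal/mol above the minimum at the product end of the path. The whole step comes to a reaction energy of -40.8 kcal/mol in electronic energy between the minima at the two ends of the path at B3LYP-D3(BJ)/def2-SVP in the gas phase.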